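`C[C:7]#[N+:8][C-:10](c1ccc(C#N)cc1)[CH:5]=[C:1](C)[CH3:4]`

A methyl group sits on C7, a para-cyanophenyl ring sits on C10, and two methyl groups sit on C1 in the step as drawn: `C[C:7]#[N+:8][C-:10](c1ccc(C#N)cc1)[CH:5]=[C:1](C)[CH3:4]>>C/[CH:7]=[N:8]/[C:10](c1ccc(C#N)cc1)=[CH:5]\[C:1](C)=[CH2:4]`. The step drawn here, read from left to right, is a [1,6] shift of hydrogen from a methyl group, cis to the dipole on the far carbon of the vinyl group, to the nitrile carbon of a C-vinyl nitrile ylide, giving a 2-azatriene. In the reactant, C7 has a triple bond to N8, and N8 bears the formal plus charge. N8 is joined to C10, which bears the formal minus charge and is bonded to C5. C5 has one hydrogen and a double bond to C1. One of the two methyl groups on C1 is C4, and H4 is one of its three hydrogens. Counting along the chain from C4, the atoms run C1, C5, C10, N8 and C7. H4 passes from C4 to C7: the H4-C4 bond breaks and the H4-C7 bond forms. C4-C1 rises to a double bond, which makes C4 a methylene end in the product. C1-C5 drops to a single bond, and C5-C10 rises to a double bond. The triple bond at C7 is drawn as a carbon-nitrogen double bond in the product, and both formal charges are gone. In the product, N8 has a double bond to C7 and a single bond to C10, and C7 carries the former H4 as its one hydrogen. Nothing was optimised in a solvent model: the gas-phase geometries are kept, and the energy in such a model is computed on them as they are; one level serves throughout, B3LYP-D3(BJ)/def2-SVP, and the energies are electronic; barriers are heights above the reactant at its lowest located minimum. The barrier of this step is 11.3 kcal/mol in the gas phase, 12.4 kcal/mol in a conductor-like polarizable continuum model of acetonitrile: a change of +1.1 kcal/mol. Across the 166 steps counted in this class, the median shift of the barrier is +1.2 kcal/mol; eight of ten lie between +0.8 kcal/mol and +1.5 kcal/mol; this step belongs to those counted and lies within that span. As for a further step of this class, add 1.2 kcal/mol to its barrier in the gas phase to estimate the one in the conductor-like model of acetonitrile; the margin that goes with the estimate is 0.4 kcal/mol (so far does the span reach from its median); what the margin covers is the shift's spread among the counted steps, not a model's error. With this step's own numbers the rule reads 11.3 kcal/mol plus 1.2 kcal/mol, or 12.5 kcal/mol, and the calculation in the conductor-like model of acetonitrile has 12.4 kcal/mol; the two lie 0.1 kcal/mol apart, inside the margin; with nothing added the gap would be 1.1 kcal/mol.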